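Look at the bonds to be made in `O=C1CC[N+:4](=[CH2:2])[N-:5]1.CC(C)(C)[C:3]#[CH:9]>>CC(C)(C)[C:3]1=[CH:9][N:5]2C(=O)CC[N:4]2[CH2:2]1`: they are C2-C3 and N5-C9. The step drawn here, read from left to right, is a 1,3-dipolar cycloaddition of an azomethine imine to an alkyne. What are the two molecules? One is `[CH2:2]=[N+:4]1CCC(=O)[N-:5]1`, a five-membered ring of two adjacent nitrogens, two ring methylene carbons and a carbonyl carbon. N5 carries the formal negative charge and is bonded to the carbonyl carbon and to N4. N4 carries the formal positive charge and has a double bond to C2, a methylene carbon outside the ring. The other is `[CH:9]#[C:3]C(C)(C)C`, a terminal alkyne: C9 bears one hydrogen and C3 bears a tert-butyl group. What else changes in the drawing? C2-N4 drops to a single bond, and C3-C9 drops to a double bond. And what do you get? In `CC(C)(C)[C:3]1=[CH:9][N:5]2C(=O)CC[N:4]2[CH2:2]1` you find a new five-membered ring of C2, C3, C9, N5 and N4, which shares N4 and N5 with the original ring. Neither nitrogen carries a formal charge now, and C2 has become a ring methylene carbon. B3LYP-D3(BJ)/def2-SVP, gas phase, for energies, geometries and harmonic frequencies alike; in this class two molecules meet at the saddle point, and both barriers count from the separated molecules. No vibration is ever at rest; what all of them keep at absolute zero is the zero-point energy, and its change enters the barrier. This step shows 7.2 kcal/mol as electronic barrier and 8.5 kcal/mol with zero-point energy, hence a correction of +1.3 kcal/mol. Over 392 counted steps of the class: a median correction of +1.0 kcal/mol, +0.7 kcal/mol to +1.4 kcal/mol for four in five; this step's correction lies inside that range. With only the electronic barrier of a further step in hand: add 1.0 kcal/mol, keep 0.4 kcal/mol as margin; at least four of five counted steps lay inside. On this step the rule predicts 8.2 kcal/mol, the calculation finds 8.5 kcal/mol, 0.3 kcal/mol away, inside the margin.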